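The forecaster could see the structures, the level, the medium and the bonds that change; it could see no number of the calculation. The reaction as drawn is `[NH2+:7]([C@@]([O-:2])(OCC(F)(F)F)C(N[C@H]1C[C@@H](O[C@@H]1CO)n1cc(c(=O)[nH]c1=O)C)=O)CCC.c1cc[c:8](=[O:5])[nH:9]c1>>C(O)[C@@H]1[C@H](C[C@H](n2c(=O)[nH]c(=O)c(c2)C)O1)NC([C@@]([OH:2])([NH:7]CCC)OCC(F)(F)F)=O.[n:9]1cccc[c:8]1[OH:5]`.

As drawn, the step is a proton relay by way of 2-pyridone that turns a zwitterionic tetrahedral adduct into the neutral form.

What differs between the two sides? In the reactants N7 carries H7 and a formal positive charge. O2 carries a formal negative charge, on the carbon that also bears the trifluoroethoxy group and the carbonyl of the amide. The pyridone is a six-membered ring with H9 on its nitrogen N9 and with O5 as the carbonyl oxygen on C8. In the products O2 bears the former H9 and O5 bears the former H7, and neither molecule carries a formal charge. Two bonds form, O2-H9 and H7-O5, and two bonds break, N7-H7 and N9-H9.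

What height of barrier would one expect? The forecaster thought the separated charges of the reactant very unfavourable. It reasoned that removing them should release more energy than the hydroxypyridine form would cost. The forecaster pictured H9 in short contact with O2 and H7 pointing at O5, so it expected the heavy atoms to need little reorganisation. It reasoned that zero-point loss in the stretching modes should erode much of any electronic barrier.

How far should the two breaking bonds stretch? The forecaster judged the alkoxide oxygen the strongest driving force, so it expected N9-H9 to be clearly stretched at the transition state. It reasoned that O5 would gain basicity only once N9 had lost its proton, so it expected N7-H7 to be only moderately lengthened.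

Now the calculation, beginning with the height.

Both energies and geometries were computed with a neural network potential, OrbMol v2. Gas-phase free energy (Grimme's treatment of low modes, at 298 K and 1 atm) is meant, measured from the path's first minimum; in that minimum the molecules form a single complex.

For this step the computation returns a barrier of 2.1 kcal/mol. The blind guess of 4.0 kcal/mol for the barrier proved 1.9 kcal/mol too high. The balance of the two sides is a reaction energy of -1.6 kcal/mol, from one end of the path to the other, the products lying together as one complex. Just one starting conformer and arrangement of the partners was followed.

The next question is the state of the bonds at the transition state. GFN2-xTB provided the Wiberg bond orders. The bonds that form carry an O2-H9 bond order of 0.51 in the transition structure and an H7-O5 bond order of 0.27. The bonds that break carry an N7-H7 bond order of 0.61 and an N9-H9 bond order of 0.36. Beside them stands an O5-C8 bond order of 1.36.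

And the lengths of the new bonds? For these two, the optimised structures have O2-H9 measuring 1.00 Å at the product end and H7-O5 at 1.00 Å in the path's last minimum. H7-O5 at the saddle, 1.38 Å, is longer than O2-H9, 1.15 Å.

The remaining question is the stretch of the two breaking bonds. For the bond to H7, the calculation pairs N7-H7 at 1.05 Å at the reactant end with N7-H7 at 1.15 Å at the saddle. The guess of 1.12 Å for N7-H7 proved 0.03 Å too short.

The ring of the pyridone has N9-H9 at 1.05 Å at the start of the path. N9-H9 at the transition state, 1.35 Å, is longer than N7-H7, 1.15 Å. The blind forecast of 1.28 Å for N9-H9 at the saddle came out 0.07 Å too short. The potential imitates ωB97M-V in def2-TZVPD. The energy of the saddle point was lowered by three tenths of a kcal/mol, to match DFT on similar steps.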